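Two bonds have to be made in `C/[CH:7]=[N+:5](/C)[O-:4].CCN(C)[C:9]#[N:6]>>CCN(C)[C:9]1=[N:6][C@@H:7](C)[N:5](C)[O:4]1`: C7-N6 and O4-C9, and no bond between two atoms is lost outright.

As drawn, from left to right, this step is a 1,3-dipolar cycloaddition of a nitrone to a cyano group.

What are the two molecules on the left? The nitrone has a chain of three atoms, C7, N5 and O4, with a double bond at C7-N5, a formal plus charge on N5 and a formal minus charge on O4. Its carbon end, C7, carries a methyl group and a hydrogen, and N5 carries a methyl group. The other molecule has a triple bond at N6-C9, and C9 is attached to an amine nitrogen that bears an ethyl group and a methyl group.

What must give way to make room for the new bonds? C7-N5 drops to a single bond. N6-C9 drops to a double bond. The formal charges on N5 and O4 are gone from the right side.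

What stands on the right? There is one neutral molecule, built on a five-membered ring of O4, C9, N6, C7 and N5. C7 is a stereocentre in this molecule, drawn with one configuration.

The class is one in which two molecules become one; each reaction energy is the difference between the separate, relaxed molecules of the two sides: what the product side has, less what the reactant side has; the geometries, the harmonic frequencies and the energies all come from one level, B3LYP-D3(BJ)/def2-SVP in the gas phase; for the free energies every species is an ideal gas at 1 atm and 298.15 K; the entropy term is minus the temperature times the change of entropy, product side less reactant side, a plus sign for entropy lost.

This step's reaction energy is -35.3 kcal/mol in electronic energy and -17.4 kcal/mol in free energy: a correction of +17.9 kcal/mol.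

+15.2 kcal/mol is the entropy term by itself: two freely moving molecules have become one, which trades translation and rotation for vibration; zero-point energy and thermal enthalpy make up the other +2.7 kcal/mol of the correction.

Leaving the class aside and counting all 30,148 computed steps in which two molecules become one, none larger than 28 non-hydrogen atoms, the corrections have their median at +18.1 kcal/mol; +16.0 kcal/mol to +19.8 kcal/mol holds four in five; for a similar step of a class not counted here the rule by the count of molecules says: add 18.1 kcal/mol to its electronic reaction energy; margin 2.1 kcal/mol. That count is mostly of cycloadditions, though, and a whole class of any kind can lie outside its margin, often at about 15 kcal/mol.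

Counting this class alone, 69 steps give a median correction of +16.5 kcal/mol, four in five between +15.8 kcal/mol and +17.2 kcal/mol; this step lies over that range.

On a further step of the class the estimate of the reaction energy in free energy is its electronic reaction energy plus 16.5 kcal/mol, with a margin of 0.7 kcal/mol, the greatest distance from the median inside that range; at least four in five of the counted steps lie within it; neither margin says how accurate a reaction energy is at this level: each measures the spread of the correction.

On this step the rule by the count of molecules gives -17.2 kcal/mol against -17.4 kcal/mol computed: 0.2 kcal/mol apart, inside the count's margin of 2.1 kcal/mol.

The class's rule on this step: -35.3 kcal/mol plus 16.5 kcal/mol gives -18.8 kcal/mol, which lies 1.4 kcal/mol from the computed -17.4 kcal/mol, outside the class's margin of 0.7 kcal/mol; on this step the rule by the count of molecules is the closer of the two.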